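I begin with the drawing: `Oc1cc[c:5](-[c:9]2[cH:1]n[nH:6][c:7]2-[c:11]2[cH:3]cc(O)c[c:8]2[OH:10])[cH:4]c1`. OrbMol v2 (a neural network potential) produced both geometries and energies. I set my finger on the hydroxy group at the far end of the chain. It sits on a benzene ring, and I follow that ring round to C5, the carbon opposite the hydroxy group. From C5 a single bond, C5-C9, takes me into a pyrazole ring. Inside that ring, C9 is bonded to C1 on one side and to C7 on the other. C7 is also bonded to N6, which in turn is bonded to the second ring nitrogen. From C7 a further single bond, C7-C11, leads out to a second benzene ring. That ring holds a hydroxy group on C8, with O10 as its oxygen, and another opposite C11. C7-C11 is my moving part. What happens here is a rotation about the bond that joins two aromatic rings, through the flat form. Of the four atoms beside the axis, C9 bears an aryl ring, N6 bears a hydrogen, C8 bears a hydroxy group and C3 bears a hydrogen.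

The drawing leaves me with questions. Which edge meets which when the rings pass? How far does the bond turn? Does the group on C9 stay still? What does the passage cost?

I take the shape first. At the top of the barrier C9 faces C3 and N6 faces C8. At the top of the barrier the dihedral angle C9-C7-C11-C8 comes to 180°. The twist about C7-C11 passes from about 30° in the starting form to 0° at the top of the barrier and to about 30° in the final form. The group joined through C5-C9 turns as well. I look at the contacts next. On the edge where C9 faces C3, the closest contact at the top of the barrier is C5···H3 at 2.38 Å. Where N6 passes C8, H6···O10 closes to 2.01 Å at the top of the barrier. The potential mimics ωB97M-V in def2-TZVPD. I check the axis and its angle. C7-C11 keeps the value 1.47 Å from start to end. The angle C9-C7-C11 reads 132° at the top of the barrier, against 131° in the starting form and 131° in the final form.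

I turn to the energies. The measure is gas-phase electronic energy, from the first minimum. I find a saddle point 1.4 kcal/mol above the start. One starting conformer stands behind the barrier. The end lies at 0.1 kcal/mol against the start, which counts as level. The passage with C9 facing C8 was not computed.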